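Put yourself where the forecaster stood. It could see the two structures, the bonds that change, the level and the medium; it could see no number of the calculation. Here is the reaction as drawn: `C[C:9]#[N+:8][O-:1].COC(=O)C1=CC(=O)[CH:5]=[CH:6]C1=O>>COC(=O)C1=CC(=O)[C@H:5]2[O:1][N:8]=[C:9](C)[C@H:6]2C1=O`. The step drawn here, read from left to right, is a 1,3-dipolar cycloaddition of a nitrile oxide to an alkene. Partner A is `C[C:9]#[N+:8][O-:1]`, which bears O1, N8 and C9, and partner B is `COC(=O)C1=CC(=O)[CH:5]=[CH:6]C1=O`, which bears C5 and C6.

What can you read off the drawing? In partner A, C9 carries a methyl group and is triple-bonded to N8, which bears a formal positive charge, while O1 bears a formal negative one. Partner B is a six-membered ring with two ring carbonyl groups. C5 and C6 are the carbons of one ring double bond, each next to a ring carbonyl group, and the ester group stands on the other ring double bond. Two bonds form, C9-C6 and O1-C5, and C6-C5 drops to a single bond while C9-N8 drops to a double bond. The product carries a new five-membered ring fused to the six-membered one.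

So what would you forecast from that? The forecaster reasoned that the carbonyl groups and the ester group would pull density out of partner B. It reasoned that this would lower the empty orbital of partner B and bring it close to the filled orbital of partner A. That match should give a low barrier above the complex of the two partners. And the two new bonds? The forecaster argued, mistakenly, that the carbon end of partner A would be the better nucleophile toward a carbon next to a carbonyl group; in a nitrile oxide the nucleophilic end is the oxygen. It judged that C6 would be the more electrophilic of the two alkene carbons. It assumed that carbon-carbon bonds would form at a shorter separation than carbon-oxygen bonds. The forecaster expected C9-C6 to stand at a shorter distance than O1-C5, with both new bonds still long. The forecaster reasoned that a low barrier and the gain from building two sigma bonds would put the transition state in a central position on the path.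

Turn now to the calculation, and begin with the orbitals of the two partners. The gap from the HOMO of partner B to the LUMO of partner A at B3LYP-D3(BJ)/def2-SVP, 8.2 eV, is larger than the gap from the HOMO of partner A to the LUMO of partner B at B3LYP-D3(BJ)/def2-SVP, 3.0 eV.

How high is the climb? Unless something else is named, an energy here is an electronic energy at M06-2X/def2-TZVP on geometries from B3LYP-D3(BJ)/def2-SVP in the gas phase and a barrier is counted from the complex of the two partners. Level after level on the same structures (the saddle point and the minima on both sides, from B3LYP-D3(BJ)/def2-SVP), the barrier in electronic energy above the complex of the two partners in the gas phase reads 15.0 kcal/mol at B3LYP-D3(BJ)/def2-SVP, 14.5 kcal/mol at B3LYP/6-31G(d), 13.3 kcal/mol at B3LYP-D3(BJ)/6-31G(d), 18.3 kcal/mol at M06-2X/6-31G(d) and 20.3 kcal/mol at M06-2X/def2-TZVP. The blind forecast of 10.0 kcal/mol for the barrier in electronic energy above the complex of the two partners at M06-2X/def2-TZVP//B3LYP-D3(BJ)/def2-SVP in the gas phase was 10.3 kcal/mol too low. Beyond the saddle point comes a -26.8 kcal/mol reaction energy between the minima at the two ends of the path, in electronic energy at M06-2X/def2-TZVP//B3LYP-D3(BJ)/def2-SVP in the gas phase.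

What kind of path joins the two ends? The path has a single stage, and the saddle point has a single imaginary frequency of 401i cm-1. Of the stretching of the two forming bonds in the imaginary mode, C9-C6 makes up 67%, and of the stretching of the two forming bonds in the imaginary mode, O1-C5 makes up 33%.

Now take the carbon-carbon contact: the optimised structure has C9-C6 measuring 2.14 Å at the transition state. The forecast of 2.18 Å for C9-C6 was 0.04 Å too long, which counts as a hit. On the oxygen side, you find O1-C5 measuring 2.21 Å. The forecast of 2.45 Å for O1-C5 was 0.24 Å too long. For scale, the finished bonds come to C9-C6 measuring 1.53 Å at the product end of the path and O1-C5 measuring 1.46 Å.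

How far have the bonds come? Bond orders are Wiberg bond orders in the IAO basis and charges are IAO charges, at B3LYP-D3(BJ)/def2-SVP. The calculation places the forming bonds at a bond order of 0.33 for C9-C6 at the transition state and a bond order of 0.26 for O1-C5. The bonds present in the partners stand at a bond order of 2.08 for C9-N8, a bond order of 1.48 for C6-C5 and a bond order of 1.39 for N8-O1. C9-C6 has covered 35% of the way to its product bond order, and O1-C5 has covered 28% of the way to its product bond order. The two forming bonds have made 32% of their change in bond order on average. The blind forecast that the transition state would be central does not hold: the transition state is early.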